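`C[n:4]1[n:6][n:1][c:2](-c2ccccc2C(F)F)[n:9]1`

Which bonds have to break and which have to form in this step? Two break, C2-N1 and N4-N6, and none forms, as you can read from the reaction as drawn: `C[n:4]1[n:6][n:1][c:2](-c2ccccc2C(F)F)[n:9]1>>C[N-:4][N+:9]#[C:2]c1ccccc1C(F)F.[N:6]#[N:1]`. As drawn, from left to right, this step is a loss of dinitrogen from a 2-substituted tetrazole to a nitrile imine.

Start with the reactant: what do you see? A five-membered ring of four nitrogens and one carbon, bonded in the order N4, N6, N1, C2, N9 and back to N4. What sits on it? N4 carries a methyl group, and C2 carries a phenyl ring; on the ring carbon next to the one bonded to C2 stands a difluoromethyl group, a carbon with two fluorines and one hydrogen.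

Now cut the two bonds, and what do you have? The ring is open and two molecules stand in its place. One is `[N:6]#[N:1]`, made of N6 and N1, and N6-N1 is drawn there as a triple bond. The other is `C[N-:4][N+:9]#[C:2]c1ccccc1C(F)F`, an open chain that runs from the methyl group through N4 and N9 to C2 and on to the phenyl ring. Which formal charges does the drawing give it? A negative one on N4 and a positive one on N9. And C2-N9? In this molecule it is drawn as a triple bond, and C2 has no other partner besides N9 and the phenyl ring.

The barriers told here are electronic energies, all at B3LYP-D3(BJ)/def2-SVP; no structure was relaxed in a solvent model: each such model acts on the gas-phase geometries as they are; the zero of every barrier is the reactant at its lowest located minimum. This step's barrier is 47.2 kcal/mol in a conductor-like polarizable continuum model of acetonitrile and 48.1 kcal/mol in the SMD (solvation model based on density) continuum model of acetonitrile, a shift of +0.9 kcal/mol with the change of model. Looking at all 274 counted steps of this class, the barrier shifts by a median of +1.1 kcal/mol, in eight of ten steps by +0.7 kcal/mol to +1.3 kcal/mol; this step is one of the counted; it lies within that span. Should a further step of the class come up, to get the barrier in the SMD model of acetonitrile, add 1.1 kcal/mol to the one in the conductor-like model of acetonitrile; the margin that goes with the estimate is 0.4 kcal/mol, the farthest that the span runs from its median; such a margin leaves each model's own error aside. This step's barrier by the rule is 47.2 kcal/mol plus 1.1 kcal/mol, which is 48.3 kcal/mol; in the SMD model of acetonitrile the calculation finds 48.1 kcal/mol, and that leaves 0.2 kcal/mol, inside the margin; without the 1.1 kcal/mol of the rule the gap is 0.9 kcal/mol.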